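`CC/[N:1]=[CH:5]/[N:2](C)[C:8](C)=O`

On the left, N1 carries an ethyl group, N2 carries a methyl group and an acetyl group, and C5, which bears one hydrogen, stands between them: `CC/[N:1]=[CH:5]/[N:2](C)[C:8](C)=O>>CC[N:1](/[CH:5]=[N:2]/C)[C:8](C)=O`. The step drawn here, read from left to right, is a 1,3-shift of an acyl group between the two nitrogens of an amidine. The reactant has N1 doubly bonded to C5 and N2 singly bonded to it, and the acetyl carbon C8 bears a methyl group and a doubly bonded oxygen. N2 is an amide nitrogen. The product is an isomer of the reactant: its N1 bears the ethyl and acetyl groups and is the amide nitrogen, while its N2 bears the methyl group alone and is doubly bonded to C5. C8 passes from N2 to N1: the C8-N2 bond breaks and the C8-N1 bond forms. The N2-C5 bond rises to a double bond, and the C5-N1 bond drops to a single bond. All barriers rest on electronic energies from B3LYP-D3(BJ)/def2-SVP; as its zero a barrier has the reactant at its lowest located minimum; the structures are the gas-phase ones throughout, and a solvent model is laid on them in single-point calculations. In the gas phase this step's barrier is 40.8 kcal/mol; in a conductor-like polarizable continuum model of toluene it is 39.8 kcal/mol: the change of medium shifts the barrier by -1.0 kcal/mol. Looking at all 86 counted steps of this class, the shift of the barrier has -1.1 kcal/mol as its median and -2.0 kcal/mol to -0.4 kcal/mol as the span of eight in ten; this step, itself counted, lies within that span. Where a further step of this class comes in, the class's rule gives that step's barrier in the conductor-like model of toluene as the one in the gas phase less 1.1 kcal/mol, plus or minus 0.9 kcal/mol (so far does the span reach from its median); the margin speaks of the shift alone and leaves open whether the continuum model is right; at 0.9 kcal/mol the margin is over half of the median's 1.1 kcal/mol: the rule says which way the barrier shifts rather than how far. Carried out on this step, the rule gives 40.8 kcal/mol less 1.1 kcal/mol, that is 39.7 kcal/mol, while the conductor-like model of toluene gives 39.8 kcal/mol, and that leaves 0.1 kcal/mol, inside the margin; had nothing been taken off, 1.0 kcal/mol would lie between the two.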